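Question: what happens to the bonds of the lactone in `CC[C@@:4]1(C(C)(C)C)[CH2:9][C:8](=O)[O:6]1>>CC[C:4](C(C)(C)C)=[O:6].O=[C:8]=[CH2:9]`, and how high is the barrier of this step?

The step drawn here, read from left to right, is a [2+2] cycloreversion of a beta-lactone to a ketene and a carbonyl compound.

The bonds that have to break are C4-C9 and O6-C8, and C8-C9 and C4-O6 each rise to a double bond; no bond has to be made between atoms that are unconnected in the reactant. The reactant `CC[C@@:4]1(C(C)(C)C)[CH2:9][C:8](=O)[O:6]1` is a beta-lactone with a four-membered ring: C4 is joined to C9, C9 to C8, C8 to O6, and O6 back to C4. C4 is the substituted ring carbon. Beyond its ring neighbours O6 and C9 it bears an ethyl group and a tert-butyl group, and it is a stereocentre as drawn. C9 is a methylene carbon with two hydrogens and no further group. C8 is the carbonyl carbon of the lactone: it bears a doubly bonded oxygen outside the ring, and this double bond is drawn on both sides of the arrow. O6 is the ring oxygen, linking C8 to C4. The two bonds that break are opposite sides of the ring and share no atom: C4-C9 joins two carbons, and O6-C8 joins a carbon and an oxygen. Their loss leaves two fragments of two ring atoms each, C4 with O6 and C8 with C9. New in the ketone `CC[C:4](=[O:6])C(C)(C)C` is the double bond C4-O6: C4 now has three neighbours, the ethyl group, the tert-butyl group and O6, and its stereocentre is gone. New in the ketene `[CH2:9]=[C:8]=O` is the double bond C8-C9: C8 now bears two double bonds, one to its oxygen and one to C9, and C9 is a terminal methylene end.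

In this class one molecule passes through the saddle point; level, geometries and harmonic frequencies: B3LYP-D3(BJ)/def2-SVP; an ideal gas, 298.15 K, 1 atm; barriers count from the reactant at its lowest located minimum. A Gibbs free energy of activation adds to the electronic barrier the changes in zero-point energy, thermal enthalpy and, times minus the temperature, entropy. This reaction's barrier: 51.3 kcal/mol in electronic energy, 48.4 kcal/mol in free energy; the correction is -2.9 kcal/mol. One molecule keeps its translation and nearly all its rotation: the entropy term alone comes to -0.4 kcal/mol. 166 reactions of the class are counted: their median correction is -3.4 kcal/mol, and four of five run from -4.2 kcal/mol to -2.7 kcal/mol; here it lies inside that range. Among these reactions a correction of -3.4 kcal/mol brought the electronic barrier to the one in free energy, within a margin of 0.8 kcal/mol, in at least four cases in five. What the median correction gives here, 47.9 kcal/mol, misses the computed 48.4 kcal/mol by 0.5 kcal/mol: inside the margin.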